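`Cl[C:5]([CH:3]=[CH2:1])=[CH2:6].CNC(=O)[CH:2]=[CH2:8]`

Six atoms make up the ring in which the bonds change at the transition state: C1, C3, C5 and C6 of the diene, then C2 and C8 of the alkene that carries the amide group. For the chloro member the labelled reaction is `Cl[C:5]([CH:3]=[CH2:1])=[CH2:6].CNC(=O)[CH:2]=[CH2:8]>>CNC(=O)[C@@H:2]1[CH2:6][C:5](Cl)=[CH:3][CH2:1][CH2:8]1`. C1 and C6 are the methylene ends of the diene. C8 is the methylene end of the partner `[CH2:8]=[CH:2]C(=O)NC`, and C2 bears the amide group.

Which bonds change? Two new bonds form, C1-C8 and C6-C2, and they join the two molecules into a ring of six carbons. Nothing breaks as drawn. C3-C5 rises to a double bond, while C1-C3, C5-C6 and C8-C2 each drop to a single bond.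

What differs from one member to the next? The amide partner stays the same in all five, and the diene skeleton stays too. One group changes, the group on C5. The chloro member starts from `C=CC(=C)Cl`, the methyl member from `C=CC(=C)C`, the trifluoromethyl member from `C=CC(=C)C(F)(F)F`, the bromo member from `C=CC(=C)Br` and the fluoro member from `C=CC(=C)F`.

Where does that group stand relative to the reacting atoms? C5 is itself one of the six ring atoms, and it takes up no new bond. It is bonded directly to C6, one of the carbons that form a new bond. C3 lies between C5 and C1, the diene carbon of the other new bond. In the product the group stands on the double bond C3-C5, as in `CNC(=O)[C@H]1CCC=C(Cl)C1`.

How do the members group as drawn? The chloro, bromo and fluoro members have a halogen atom bonded to C5. The methyl and trifluoromethyl members have a carbon bonded to C5, and that carbon carries three hydrogens in the one and three fluorines in the other.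

How high is the climb to the transition state in each member? Energies are given in electronic energy at ωB97M-V/def2-TZVP//B3LYP-D3(BJ)/def2-SVP in the gas phase, unless something else is named, and a barrier is counted from the separated molecules. In the calculation, in rising order of the barrier in electronic energy above the separated molecules at ωB97M-V/def2-TZVP//B3LYP-D3(BJ)/def2-SVP in the gas phase: the trifluoromethyl member, 14.5 kcal/mol; the bromo member, 16.6 kcal/mol, and the chloro member, 17.0 kcal/mol, about the same; the fluoro member, 18.4 kcal/mol, and the methyl member, 18.7 kcal/mol, about the same. Across the series the computed values cover a range of 4.2 kcal/mol between the lowest and the highest value of the barrier in electronic energy above the separated molecules at ωB97M-V/def2-TZVP//B3LYP-D3(BJ)/def2-SVP in the gas phase in the series.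

The next questions look inside the transition state. Charges are IAO charges and bond orders are Wiberg bond orders in the IAO basis, at B3LYP-D3(BJ)/def2-SVP.

How far have the two new bonds come at that point? The transition state is early in all five members. The two forming bonds have made 35% of their change in bond order on average at the transition state of the chloro member, and the two forming bonds have made 36% of their change in bond order on average at the transition state of the methyl member. In the calculation the two forming bonds have made 34% of their change in bond order on average at the transition state of the trifluoromethyl member, the two forming bonds have made 35% of their change in bond order on average at the transition state of the bromo member, and the two forming bonds have made 36% of their change in bond order on average at the transition state of the fluoro member.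

What length has the new bond beside the varied group reached? The optimised structures have a C6-C2 distance of 2.39 Å at the transition state of the chloro member and a C6-C2 distance of 2.40 Å at the transition state of the methyl member. Then come a C6-C2 distance of 2.36 Å at the transition state of the trifluoromethyl member, a C6-C2 distance of 2.39 Å at the transition state of the bromo member and a C6-C2 distance of 2.42 Å at the transition state of the fluoro member.

How evenly do the bond changes spread over the ring? The computed structures carry a synchronicity of 0.84 at the transition state of the chloro member and a synchronicity of 0.82 at the transition state of the methyl member. Alongside stand a synchronicity of 0.88 at the transition state of the trifluoromethyl member, a synchronicity of 0.85 at the transition state of the bromo member and a synchronicity of 0.81 at the transition state of the fluoro member.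

C6 is the atom next to the group and one end of a new bond. What charge does it carry at the transition state in the five members? From the calculation, in rising order of the charge on C6 at the transition state: the fluoro member, -0.31 e; the chloro member, -0.28 e, and the bromo member, -0.27 e, and the methyl member, -0.27 e, about the same; the trifluoromethyl member, -0.24 e.

Does the barrier go along with that charge?

Among the five members, in every pair that differs in both, the lower barrier in electronic energy above the separated molecules at ωB97M-V/def2-TZVP//B3LYP-D3(BJ)/def2-SVP in the gas phase goes with the less negative charge on C6 at the transition state; in two further pairs the barrier differs though that charge does not.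

Now the reaction energies. For the ring `CNC(=O)[C@H]1CCC=C(Cl)C1` the calculation gives a reaction energy for the chloro member of -48.3 kcal/mol in electronic energy between the separate, relaxed molecules of the two sides at ωB97M-V/def2-TZVP//B3LYP-D3(BJ)/def2-SVP in the gas phase. The methyl product `CNC(=O)[C@H]1CCC=C(C)C1` comes with a reaction energy for the methyl member of -47.1 kcal/mol in electronic energy between the separate, relaxed molecules of the two sides at ωB97M-V/def2-TZVP//B3LYP-D3(BJ)/def2-SVP in the gas phase. The trifluoromethyl product `CNC(=O)[C@@H]1CCC=C(C(F)(F)F)C1` has a reaction energy for the trifluoromethyl member of -50.6 kcal/mol in electronic energy between the separate, relaxed molecules of the two sides at ωB97M-V/def2-TZVP//B3LYP-D3(BJ)/def2-SVP in the gas phase. The bromo product `CNC(=O)[C@@H]1CCC=C(Br)C1` stands at a reaction energy for the bromo member of -48.5 kcal/mol in electronic energy between the separate, relaxed molecules of the two sides at ωB97M-V/def2-TZVP//B3LYP-D3(BJ)/def2-SVP in the gas phase. The fluoro product `CNC(=O)[C@H]1CCC=C(F)C1` has a reaction energy for the fluoro member of -47.3 kcal/mol in electronic energy between the separate, relaxed molecules of the two sides at ωB97M-V/def2-TZVP//B3LYP-D3(BJ)/def2-SVP in the gas phase.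

Does the reaction energy go along with the barrier here?

Among the five members, in every pair that differs in both, the lower barrier in electronic energy above the separated molecules at ωB97M-V/def2-TZVP//B3LYP-D3(BJ)/def2-SVP in the gas phase goes with the lower reaction energy between the separate, relaxed molecules of the two sides; in one further pair the barrier differs though the reaction energy does not.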